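`c1ccc(Oc2cc[c:5]([N+:2]#[C-:6])cc2)cc1`

The reacting atoms belong to a benzene ring that carries two groups para to each other. One is a phenoxy group, which holds no reacting atom. The other is attached through the ring carbon C5. On the left side of the drawing, C5 is bonded to N2, which bears a formal positive charge and is joined by a triple bond to the terminal C6, which bears a formal negative charge. On the right side, C5 is bonded to C6, and C6 is joined by a triple bond to the terminal N2, with no formal charges left. The reaction as drawn is `c1ccc(Oc2cc[c:5]([N+:2]#[C-:6])cc2)cc1>>c1ccc(Oc2cc[c:5]([C:6]#[N:2])cc2)cc1`. As drawn, from left to right, this step is a rearrangement of an isocyanide to a nitrile. C5-N2 breaks and C5-C6 forms in the same step, while the rest of the molecule stays as drawn.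

The saddle point and the minima on both sides were optimised at B3LYP-D3(BJ)/def2-SVP in gas phase. Three further levels are single points on those geometries: B3LYP-D3(BJ)/6-31G(d), B3LYP-D3(BJ)/def2-TZVP and ωB97M-V/def2-TZVP. How high is the barrier at each level? What reaction energy does each level give? And how far does each single-point barrier lie from the barrier at the level of the optimisation?

In what comes next, energies are given in electronic energy at B3LYP-D3(BJ)/def2-SVP in the gas phase, unless something else is named, and a barrier is counted from the reactant at its lowest located minimum. The level of the optimisation yields a barrier of 41.6 kcal/mol in electronic energy above the reactant at its lowest located minimum at B3LYP-D3(BJ)/def2-SVP in the gas phase. With the functional kept and the basis set exchanged, the calculation arrives at a barrier of 38.5 kcal/mol in electronic energy above the reactant at its lowest located minimum at B3LYP-D3(BJ)/6-31G(d)//B3LYP-D3(BJ)/def2-SVP in the gas phase. A second exchange of the basis set leads to a barrier of 38.9 kcal/mol in electronic energy above the reactant at its lowest located minimum at B3LYP-D3(BJ)/def2-TZVP//B3LYP-D3(BJ)/def2-SVP in the gas phase. With functional and basis set both exchanged, the step has a barrier of 36.9 kcal/mol in electronic energy above the reactant at its lowest located minimum at ωB97M-V/def2-TZVP//B3LYP-D3(BJ)/def2-SVP in the gas phase.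

Now the reaction energies, taken through the levels in the same sequence. The level of the optimisation yields a -20.0 kcal/mol reaction energy in electronic energy between the separate, relaxed molecules of the two sides at B3LYP-D3(BJ)/def2-SVP in the gas phase. Next comes a -22.1 kcal/mol reaction energy in electronic energy between the separate, relaxed molecules of the two sides at B3LYP-D3(BJ)/6-31G(d)//B3LYP-D3(BJ)/def2-SVP in the gas phase. The second exchanged basis set gives a -21.7 kcal/mol reaction energy in electronic energy between the separate, relaxed molecules of the two sides at B3LYP-D3(BJ)/def2-TZVP//B3LYP-D3(BJ)/def2-SVP in the gas phase. The series ends with a -20.6 kcal/mol reaction energy in electronic energy between the separate, relaxed molecules of the two sides at ωB97M-V/def2-TZVP//B3LYP-D3(BJ)/def2-SVP in the gas phase.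

What remains is the distance of each single-point barrier from the barrier at the level of the optimisation. In electronic energy in the gas phase, the change from B3LYP-D3(BJ)/def2-SVP to B3LYP-D3(BJ)/6-31G(d)//B3LYP-D3(BJ)/def2-SVP lowers the barrier, counted from the reactant at its lowest located minimum, by 3.1 kcal/mol. Next, in electronic energy in the gas phase, the change from B3LYP-D3(BJ)/def2-SVP to B3LYP-D3(BJ)/def2-TZVP//B3LYP-D3(BJ)/def2-SVP lowers the barrier, counted from the reactant at its lowest located minimum, by 2.8 kcal/mol. Finally, in electronic energy in the gas phase, the change from B3LYP-D3(BJ)/def2-SVP to ωB97M-V/def2-TZVP//B3LYP-D3(BJ)/def2-SVP lowers the barrier, counted from the reactant at its lowest located minimum, by 4.8 kcal/mol.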